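I look at the drawing before anything else: `C[C:7](C)=[N:2][CH:6](C)[CH3:3]>>C[C:7](C)=[N+:2]([CH3:3])[CH-:6]C`. The forecaster thought at once of a methyl group shifting within a single molecule. I check that reading against the lines. C3 sits on C6 in the reactant and on N2 in the product. C6-C3 breaks. C3-N2 forms. C7 keeps its two methyl groups. C6 keeps its hydrogen and its other methyl group. N2 carries a formal plus charge in the product. C6 carries a formal minus charge there. The reactant carries no formal charge at all. That is what the drawing gives me, and I commit to it.

What would this step cost? The forecaster reasoned that the separated charges would sit high above the neutral reactant. It reasoned that nothing around the molecule would ease the separation. The forecaster concluded that the step should be strongly uphill. Such a step should have a late transition state, close to the product. The forecaster reasoned that the methyl group would have no lone pair or pi system to help it migrate. It expected the barrier to carry the cost of the charge separation.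

What would the saddle point look like? The forecaster pictured a three-membered ring with C3 bridged between C6 and N2. Both partial bonds should be stretched. The forecaster reasoned that C6-C3 should be somewhat longer than C3-N2, because nitrogen would be the more compact and more electronegative acceptor. The forecaster guessed one value for the barrier and one for each of these two lengths.

Now I leave the structures and go to the calculation. What follows is electronic energy at ωB97M-V/def2-TZVP on geometries from B3LYP-D3(BJ)/def2-SVP in the gas phase wherever nothing else is named, with each barrier counted from the minimum at the reactant end of the path. My next question is what connects the two ends. The path has a single stage, and the saddle point carries a single imaginary frequency of 798i cm-1. Which motion does that mode hold? C3-N2 makes up 80% of the stretching of the two forming and breaking bonds in the imaginary mode, and C6-C3 makes up 20% of the stretching of the two forming and breaking bonds in the imaginary mode.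

I settle the two ends next. For the whole step I write down a reaction energy in electronic energy between the minima at the two ends of the path at ωB97M-V/def2-TZVP//B3LYP-D3(BJ)/def2-SVP in the gas phase that comes to 49.0 kcal/mol. How high is the saddle point? The barrier in electronic energy above the minimum at the reactant end of the path in the gas phase, always with the saddle point and the minima on both sides as optimised at B3LYP-D3(BJ)/def2-SVP, comes to 92.2 kcal/mol at B3LYP-D3(BJ)/def2-SVP, 96.1 kcal/mol at M06-2X/def2-TZVP and 98.2 kcal/mol at ωB97M-V/def2-TZVP. The blind forecast of 80.0 kcal/mol for the barrier in electronic energy above the minimum at the reactant end of the path at ωB97M-V/def2-TZVP//B3LYP-D3(BJ)/def2-SVP in the gas phase was 18.2 kcal/mol too low.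

I turn to the bond that must break. It starts with C6-C3 measuring 1.53 Å at the reactant end of the path. The saddle point has C6-C3 measuring 2.11 Å at the transition state. The forecast of 2.05 Å for C6-C3 was 0.06 Å too short, which counts as a hit.

Now the bond that must form. The optimised saddle point has C3-N2 measuring 1.82 Å. The forecast of 1.95 Å for C3-N2 was 0.13 Å too long, which counts as a hit. The path ends with C3-N2 measuring 1.47 Å at the product end of the path.

Lengths are settled, and I move to the electrons. The bond orders are of Wiberg's kind, in the IAO basis and the charges are IAO charges, at B3LYP-D3(BJ)/def2-SVP. I take the atoms one at a time, each beside its own start. The reacting carbon begins with a charge of 0.02 e on C6 at the reactant end of the path and reaches a charge of -0.09 e on C6 at the transition state. The migrating carbon begins with a charge of -0.38 e on C3 at the reactant end of the path and reaches a charge of -0.26 e on C3 at the transition state. The nitrogen begins with a charge of -0.30 e on N2 at the reactant end of the path and reaches a charge of -0.15 e on N2 at the transition state.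

Then the bonds, all four of them. The saddle point has C3-N2 with a bond order of 0.53 and C6-C3 with a bond order of 0.41. Beside them stand C6-N2 with a bond order of 1.20 and C7-N2 with a bond order of 1.52.

Where on the path does the saddle point sit? C3-N2 has made 54% of its change in bond order, and C6-C3 has made 60% of its change in bond order. The two forming and breaking bonds have made 57% of their change in bond order on average. The blind forecast that the transition state would be late does not hold: the transition state is central.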